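`[Au+:3]<-1(<-[C:1]2N(C)C(C)=C(C)N2C)<-[C:5](#[C:4]1C)c1ccc(OCCCC(Nc2sc(C)cn2)=O)cc1[NH2:2]`

A: Two groups sit next to the metal: a ring held through C1, and an alkyne held side-on through C5 and C4.

B: Let us see the whole step. `[Au+:3]<-1(<-[C:1]2N(C)C(C)=C(C)N2C)<-[C:5](#[C:4]1C)c1ccc(OCCCC(Nc2sc(C)cn2)=O)cc1[NH2:2]>>[Au:3]([C:5]1=[C:4]([NH2+:2]c2c1ccc(OCCCC(=O)Nc1sc(C)cn1)c2)C)<-[C:1]1N(C(C)=C(C)N1C)C`. Both geometries and energies are those of a neural network potential named OrbMol v2.

A: At the start Au3 bears a tetramethyl imidazolylidene carbene. C4 carries a methyl group and C5 carries a benzene ring. On that ring, the amine N2 sits on the carbon beside the one bearing C5, and an ether chain runs to an amide on a methylthiazole.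

B: The step is the closure of a five-membered ring by a neighbouring heteroatom on a gold-bound alkyne. As the drawing has it, C4-N2 forms while Au3-C4 breaks. The end drawing has an indole ring, with gold on C5, the methyl group on C4, and hydrogens on N2.

A: The complex is a singly charged cation, computed without a counterion.

B: How far apart are C4 and N2 as the ring forms, and does gold stay on C4?

A: C4-N2 goes from 2.32 Å in the transition structure to 1.51 Å in the product form. Au3-C4 moves from 2.24 Å through 2.68 Å in the transition structure to 3.05 Å.

B: What happens to gold on C5?

A: Au3-C5 moves from 2.23 Å in the reactant form to 2.09 Å at the saddle point and to 2.05 Å in the product form. The angle Au3-C5-C4 goes from 75° in the reactant form to 103° at the saddle point and to 127° in the product form.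

B: And the alkyne itself?

A: In the reactant form C5-C4 is 1.23 Å, at the transition state 1.26 Å, in the product form 1.34 Å.

B: Does the carbene on gold take part?

A: In the reactant form Au3-C1 is 2.04 Å, at the saddle point 2.04 Å, in the product form 2.05 Å. The angle C1-Au3-C5 goes from 176° in the transition state to 179° in the product form.

B: What does the step cost in energy?

A: OrbMol v2 was fitted to ωB97M-V/def2-TZVPD; a small network taught at that level on similar steps corrected its electronic energies. The electronic energies hold no zero-point energy. Values are gas-phase electronic energy, counted from the first minimum. The path crosses a saddle point 13.5 kcal/mol above the start. One initial conformer lies behind the barrier.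

B: And where does it end?

A: Counted from the start, the final form is 9.7 kcal/mol lower. Just this step of the cycle was calculated.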